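The drawing gives the groups at the reacting atoms: `Clc1ccccc1/[N:5]=[CH:4]/[CH:9]=[N+:7]=[N-:6]>>Clc1ccccc1-[n:5]1[n:6][n:7][cH:9][cH:4]1`. The step drawn here, read from left to right, is a ring closure of an alpha-diazoimine to a 1,2,3-triazole.

What sits at the imine end of the chain? N5 is the imine nitrogen and bears an ortho-chlorophenyl group, with the chlorine on the ring carbon next to the one joined to N5. N5 is double-bonded to C4, a carbon with one hydrogen.

What sits at the diazo end? C4 is joined by a single bond to C9, a carbon that also has one hydrogen. C9 is double-bonded to N7, and N7 is double-bonded to the terminal nitrogen N6. The formal charges lie on these two nitrogens: plus on N7, minus on N6.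

Which bonds change? N5-N6 forms, and it is the one new bond of the step. N5-C4 drops to a single bond. C4-C9 gains double-bond character, and C9-N7 drops to a single bond.

What does the new bond close? The ring of the product has five members, in the order N5, N6, N7, C9, C4, and it is drawn with no formal charges.

Every barrier here is an electronic energy at B3LYP-D3(BJ)/def2-SVP; no structure was relaxed in a solvent model: each such model acts on the gas-phase geometries as they are; a barrier is counted from the reactant at its lowest located minimum. This step's barrier is 7.9 kcal/mol in a conductor-like polarizable continuum model of acetonitrile and 7.3 kcal/mol in the SMD (solvation model based on density) continuum model of acetonitrile; the shift with the change of model is -0.6 kcal/mol. Looking at all 92 counted steps of this class, the median of the shifts is -0.6 kcal/mol, and -0.7 kcal/mol to -0.4 kcal/mol is the span of eight in ten; this step is one of the counted; it lies within that span. Where a further step of this class comes in, take 0.6 kcal/mol off its barrier in the conductor-like model of acetonitrile to estimate the one in the SMD model of acetonitrile, plus or minus 0.2 kcal/mol, the span's greatest distance from the median; that margin is on the change of model alone. For the step at hand, 7.9 kcal/mol less 0.6 kcal/mol gives 7.3 kcal/mol, the very value computed in the SMD model of acetonitrile, to the tenth; without the 0.6 kcal/mol of the rule the gap is 0.6 kcal/mol.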